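`CO[B:7](OC)[C@@H:3]1[CH:6]=[CH:4][CH:8]=[C:5]1C#N>>CO[B:7](OC)[C@H:6]1[CH:3]=[C:5](C#N)[CH:8]=[CH:4]1`

`CO[B:7](OC)[C@H:3]1[CH:6]=[CH:4][CH:8]=[C:5]1c1ccncc1>>CO[B:7](OC)[C@@H:6]1[CH:3]=[C:5](c2ccncc2)[CH:8]=[CH:4]1`

Each of the two reactions drawn here, read from left to right, is a [1,5]-sigmatropic shift of a boryl group around a cyclopentadiene ring.

The single change between the two: the group on C5, a cyano group in the cyano member and a 4-pyridyl group in the 4-pyridyl member. Each reactant is a cyclopentadiene, a five-membered carbon ring with two double bonds, and each carries a dimethoxyboryl group on the one saturated ring carbon. Atoms to keep straight: that carbon is C3, holding boron B7 and one hydrogen. Going round from it, the ring runs C6, C4, C8, C5 and back to C3, with the double bonds at C6-C4 and C8-C5.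

Bonds, the same in both reactions: B7-C6 forms and B7-C3 breaks, taking boron from C3 to its ring neighbour C6. C3-C5 and C4-C8 rise to double bonds; C6-C4 and C8-C5 drop to single bonds.

Where the group sits: C5 is bonded directly to C3, the carbon that B7 leaves, which puts the group next to a reacting atom. C5 itself is bonded to boron at no point. It also has no bond to C6, the carbon where B7 arrives; C3 stands between those two.

Products: cyclopentadienes again, now with boron and one hydrogen on C6, and with the cyano or 4-pyridyl group still on C5.

A barrier means, for both members, the height above the reactant at its lowest located minimum; two barriers that lie 1.0 kcal/mol or less apart count as too close to call; all barriers here are electronic energies from one level, B3LYP-D3(BJ)/def2-SVP; each structure is the one optimised in the gas phase, and the solvent model is laid on it by a single point.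

In the gas phase the barrier is 16.2 kcal/mol for the cyano member and 14.8 kcal/mol for the 4-pyridyl member: the 4-pyridyl member has the lower one, by 1.4 kcal/mol.

The barriers in a conductor-like polarizable continuum model of acetonitrile are 14.3 kcal/mol for the cyano member and 14.8 kcal/mol for the 4-pyridyl member; with 0.5 kcal/mol between the two, the barriers are too close to call.

Between the gas phase and the conductor-like model of acetonitrile the two barriers move by -1.9 kcal/mol (the cyano member) and 0.0 kcal/mol (the 4-pyridyl member); taken as the 4-pyridyl member's barrier less the cyano member's, the gap is -1.4 kcal/mol in the gas phase and +0.5 kcal/mol in the conductor-like model of acetonitrile, a move of 1.9 kcal/mol.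

With 71 pairs of 53 reactions of this class counted, a barrier's move has a median size of 0.1 kcal/mol, a gap's move one of 0.2 kcal/mol, and eight of ten gaps move by no more than 0.9 kcal/mol; where the gap is called in the gas phase, in 45 pairs, the order holds in the conductor-like model of acetonitrile in 30, turns in none and is too close to call in 15; this pair is among those counted.

Where a further pair of the class comes in, the gap in the conductor-like model of acetonitrile is usually found within 0.9 kcal/mol of the gap in the gas phase; a barrier by itself moves by 0.1 kcal/mol in the median, no further than a gap (0.2 kcal/mol); none of these numbers says how accurate the continuum model is.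

The gap of this pair moves by 1.9 kcal/mol, which lies beyond the 0.9 kcal/mol of eight in ten; the order of the two is called in the gas phase and too close to call in the conductor-like model of acetonitrile.

How often such an estimate holds was counted on some computed cases of the class; for further cases it may hold less often.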